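`C[C:3](C)=[O+:7][O-:4].N#CCC(CC#N)[SH:8]`

Two methyl groups sit on C3, the carbon of the carbonyl oxide `C[C:3](C)=[O+:7][O-:4]`, and the sulfur S8 of the thiol `N#CCC(CC#N)[SH:8]` stands on a carbon that bears two cyanomethyl groups. As drawn, the step reads `C[C:3](C)=[O+:7][O-:4].N#CCC(CC#N)[SH:8]>>C[C:3](C)([O:7][OH:4])[S:8]C(CC#N)CC#N`. The step drawn here, read from left to right, is an addition of the S-H bond of a single thiol molecule across a carbonyl oxide, computed in the gas phase.

On the reactant side C3 is joined to O7 by a double bond. O7 carries a formal positive charge, and its neighbour O4, the terminal oxygen, carries a formal negative charge. H8 is the thiol hydrogen, bonded to S8. The product side holds one molecule, `C[C:3](C)([O:7][OH:4])[S:8]C(CC#N)CC#N`, and neither oxygen in it carries a formal charge. Two bonds are new there: C3-S8, which joins the two reactants, and O4-H8, which gives the terminal oxygen its hydrogen. One bond is gone, S8-H8. C3-O7 drops to a single bond. In the product, C3 is a saturated carbon that bears both the sulfur S8 and a hydroperoxy group, made up of O7, O4 and H8. S8 has become a thioether sulfur, and the methyl groups of the reactant now stand on a carbon with two heteroatoms.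

Throughout this class two molecules become one; for both reaction energies the reactant side's energy is taken off the product side's: a difference between the separate, relaxed molecules of the two sides; everything here is at B3LYP-D3(BJ)/def2-SVP in the gas phase, the geometries and harmonic frequencies too; 298.15 K, every species an ideal gas at 1 atm; the entropy term means minus the temperature times the entropy of the product side less that of the reactant side, so lost entropy shows as a plus. In electronic energy the reaction energy is -43.2 kcal/mol, in free energy -25.4 kcal/mol: this step's correction comes to +17.8 kcal/mol. The entropy term, taken alone, is +14.0 kcal/mol: joining two molecules into one turns translation and rotation into vibration; what is left of the correction, +3.8 kcal/mol, is zero-point energy and thermal enthalpy. Taking every class together, over 30,148 computed steps in which two molecules become one, none larger than 28 non-hydrogen atoms, the corrections centre on a median of +18.1 kcal/mol, with four in five between +16.0 kcal/mol and +19.8 kcal/mol; for a step whose class is not counted, that gives the rule by the count of molecules: electronic reaction energy plus 18.1 kcal/mol, margin 2.1 kcal/mol. That count is mostly of cycloadditions, though, and a whole class of any kind can lie outside its margin, often at about 15 kcal/mol. The 92 steps counted for this class have their median correction at +17.8 kcal/mol, and four in five of the corrections lie between +17.0 kcal/mol and +19.1 kcal/mol; this step lies inside that range. The class's rule gives a further step's reaction energy in free energy as its electronic reaction energy plus 17.8 kcal/mol, and its margin is 1.3 kcal/mol (that range's widest reach from the median: at least four in five of the counted corrections are inside that margin); the two margins come from how far the corrections scatter; the error of the level itself is in neither. Here the rule by the count of molecules yields -25.1 kcal/mol and the calculation -25.4 kcal/mol: a gap of 0.3 kcal/mol, inside that rule's margin of 2.1 kcal/mol. With the class's median, -43.2 kcal/mol plus 17.8 kcal/mol, the estimate for this step, -25.4 kcal/mol, meets the computed value to the tenth; of the two the class's rule lands nearer.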